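I begin with the reacting atoms in `CN(C)[c:5]1nc[cH:4][n:9][n:2]1.c1coc(C[C:1]#[CH:3])n1>>CN(C)[c:5]1nc[cH:4][cH:3][c:1]1Cc1ncco1.[N:9]#[N:2]`. The triazine ring has six atoms, three of them nitrogen. C5 carries the dimethylamino group. C5 is also bonded to N2 and to the third ring nitrogen. C4 carries a hydrogen and is bonded to N9. N2 and N9 are bonded to each other. In the alkyne, C1 and C3 share the triple bond. C3 carries a hydrogen. C1 carries a methylene group. That methylene links to a five-membered ring with one oxygen and one nitrogen.

I compare the two sides. Two bonds form, C5-C1 and C4-C3. Two bonds break, C5-N2 and N9-C4. N2 and N9 leave as dinitrogen.

The step drawn here, read from left to right, is a Diels-Alder reaction of a triazine or pyridazine with an alkyne in which dinitrogen leaves in the same kinetic step. From the saddle point the path followed at this level leads down to the aromatic ring and dinitrogen and passes the bicyclic adduct's geometry without stopping at a minimum.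

I have two questions now. How high is this saddle point? How far does that number move as I change the kind of energy?

I fix the convention before I quote anything: the level is ωB97M-V/def2-TZVP//B3LYP-D3(BJ)/def2-SVP in the gas phase, the energies are given in electronic energy and a barrier is counted from the separated molecules, unless something else is named. The calculation gives the step a barrier of 24.9 kcal/mol above the separated molecules, in electronic energy at ωB97M-V/def2-TZVP//B3LYP-D3(BJ)/def2-SVP in the gas phase.

I add zero-point energy now. That brings me to a barrier of 25.8 kcal/mol above the separated molecules, in electronic energy with zero-point energy at ωB97M-V/def2-TZVP//B3LYP-D3(BJ)/def2-SVP in the gas phase. Enthalpy is my next stop. The enthalpy of activation is the heat content of the saddle point minus that of the separated molecules, taken at constant pressure with zero-point and thermal energy counted in. For this step I get a barrier of 25.1 kcal/mol above the separated molecules, in enthalpy at ωB97M-V/def2-TZVP//B3LYP-D3(BJ)/def2-SVP in the gas phase.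

Now I go to free energy. The harmonic treatment gives me a barrier of 40.0 kcal/mol above the separated molecules, in free energy (harmonic, 1 atm) at ωB97M-V/def2-TZVP//B3LYP-D3(BJ)/def2-SVP in the gas phase. I check the shift too: going from electronic energy to free energy (harmonic, 1 atm) at B3LYP-D3(BJ)/def2-SVP in the gas phase raises the barrier, counted from the separated molecules, by 15.1 kcal/mol.

I replace the harmonic treatment of the low modes. Next comes a barrier of 40.5 kcal/mol above the separated molecules, in free energy (low modes after Grimme, 1 atm) at ωB97M-V/def2-TZVP//B3LYP-D3(BJ)/def2-SVP in the gas phase.

I change the standard state after that. The harmonic treatment now stands at a barrier of 38.1 kcal/mol above the separated molecules, in free energy (harmonic, 1 M) at ωB97M-V/def2-TZVP//B3LYP-D3(BJ)/def2-SVP in the gas phase. The low-mode treatment stands at a barrier of 38.6 kcal/mol above the separated molecules, in free energy (low modes after Grimme, 1 M) at ωB97M-V/def2-TZVP//B3LYP-D3(BJ)/def2-SVP in the gas phase.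

I turn to where the step leads. The step has a reaction energy that comes to -90.1 kcal/mol between the minima at the two ends of the path, in electronic energy at ωB97M-V/def2-TZVP//B3LYP-D3(BJ)/def2-SVP in the gas phase. The step shows a reaction energy that comes to -85.3 kcal/mol between the minima at the two ends of the path, in electronic energy at B3LYP-D3(BJ)/def2-SVP in the gas phase.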